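Take `CC[C:5](/[CH:2]=[N:4]/c1ccoc1)=[N+:6]=[N-:3]>>CC[c:5]1[cH:2][n:4](-c2ccoc2)[n:3][n:6]1`. One bond has to be made, N4-N3, and the drawing marks none as broken outright. C2-C5 gains double-bond character, and N4-C2 and C5-N6 each drop to a single bond. On the left stands an open chain: the diazo end sits on C5, with the plus charge on N6 and the minus charge on N3, and the imine runs from C2 to N4. C5 carries the ethyl group and N4 carries the furan ring, and both groups stay on those atoms in the product. The product ring has five atoms: C5, C2, N4, N3 and N6.

The step drawn here, read from left to right, is a ring closure of an alpha-diazoimine to a 1,2,3-triazole.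

The saddle point and the minima on both sides were optimised at B3LYP-D3(BJ)/def2-SVP, and every other level here is a single point on those geometries. Anyone planning around a quoted barrier has plain questions to put to this step. How far from the geometry's own level does each other level put the barrier? How high is the barrier at each of them? And what does the reaction energy come to?

Before any number, one convention: unless something else is named, an energy here is an electronic energy at B3LYP-D3(BJ)/def2-SVP in the gas phase and a barrier is counted from the minimum at the reactant end of the path.

The shifts come first. Start with B3LYP/6-31G(d). Its name opens like that of the geometry's own level. Set against B3LYP-D3(BJ)/def2-SVP, B3LYP/6-31G(d)//B3LYP-D3(BJ)/def2-SVP moves the barrier, counted from the minimum at the reactant end of the path, by 0.2 kcal/mol: the two values count as about the same; both barriers are in electronic energy in the gas phase. Next is M06-2X/6-31G(d), which keeps that same basis set under another name in front. Set against B3LYP-D3(BJ)/def2-SVP, M06-2X/6-31G(d)//B3LYP-D3(BJ)/def2-SVP raises the barrier, counted from the minimum at the reactant end of the path, by 3.0 kcal/mol; both barriers are in electronic energy in the gas phase. Two levels with a second basis set remain, PBE0-D3(BJ)/def2-TZVP and then ωB97X-D/def2-TZVP. Set against B3LYP-D3(BJ)/def2-SVP, PBE0-D3(BJ)/def2-TZVP//B3LYP-D3(BJ)/def2-SVP raises the barrier, counted from the minimum at the reactant end of the path, by 1.2 kcal/mol; both barriers are in electronic energy in the gas phase. Then comes the last of the four. Set against B3LYP-D3(BJ)/def2-SVP, ωB97X-D/def2-TZVP//B3LYP-D3(BJ)/def2-SVP raises the barrier, counted from the minimum at the reactant end of the path, by 2.6 kcal/mol; both barriers are in electronic energy in the gas phase.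

Now the barriers themselves, in the same order, opening with the geometry's own level. With the saddle point and the minima on both sides kept as optimised at B3LYP-D3(BJ)/def2-SVP, the barrier in electronic energy above the minimum at the reactant end of the path in the gas phase comes to 7.5 kcal/mol at B3LYP-D3(BJ)/def2-SVP, 7.7 kcal/mol at B3LYP/6-31G(d), 10.5 kcal/mol at M06-2X/6-31G(d), 8.7 kcal/mol at PBE0-D3(BJ)/def2-TZVP and 10.1 kcal/mol at ωB97X-D/def2-TZVP.

That leaves the energy between the open chain and the ring, taken in the same order again. The step comes out with a reaction energy of -19.1 kcal/mol in electronic energy between the minima at the two ends of the path at B3LYP-D3(BJ)/def2-SVP in the gas phase. The first single point gives a reaction energy of -18.8 kcal/mol in electronic energy between the minima at the two ends of the path at B3LYP/6-31G(d)//B3LYP-D3(BJ)/def2-SVP in the gas phase. The second gives a reaction energy of -24.4 kcal/mol in electronic energy between the minima at the two ends of the path at M06-2X/6-31G(d)//B3LYP-D3(BJ)/def2-SVP in the gas phase. The third gives a reaction energy of -23.7 kcal/mol in electronic energy between the minima at the two ends of the path at PBE0-D3(BJ)/def2-TZVP//B3LYP-D3(BJ)/def2-SVP in the gas phase. The fourth closes the series with a reaction energy of -23.3 kcal/mol in electronic energy between the minima at the two ends of the path at ωB97X-D/def2-TZVP//B3LYP-D3(BJ)/def2-SVP in the gas phase.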